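Notes to self on the ring closure between `Br[C:7]#[N+:5][O-:2]` and `O=C1CCC[CH:1]=[C:4]1F`, giving `O=C1CCC[C@H:1]2[O:2][N:5]=[C:7](Br)[C@@:4]12F`.

Start with what sits where. In the first partner, C7 carries the bromine and is triply bonded to N5, which holds the formal positive charge. O2 hangs on N5 and holds the formal negative charge. So the three reacting atoms of this partner are a chain, C7, N5, O2, with the bromine at one end. In the second partner, C4 and C1 are the two carbons of the ring double bond. C4 bears the fluorine and is directly attached to the carbonyl carbon. C1 bears a hydrogen and continues into the methylene chain of the six-membered ring.

Now the bonds. C7-C4 forms, which puts the bromine-bearing carbon onto the fluorine-bearing carbon. O2-C1 forms at the other end of the chain. As drawn, C7-N5 drops to a double bond and C4-C1 drops to a single bond. The product has a new five-membered ring fused to the old six-membered one, and both formal charges are gone. C4 ends up with four non-hydrogen neighbours: fluorine, the carbonyl carbon, C1 and C7.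

Questions to carry along the path. How does the path run, in one go or with a stop? Where on it does the transition state lie? How long are the two new bonds at the points I look at, and how high is the energy there? How high is the barrier?

Conventions, so that I do not mix things up later: by bond order is meant the Wiberg bond order in the IAO basis, by charge the IAO charge. For the energies, the level is B3LYP-D3(BJ)/def2-SVP in the gas phase and the energies are given in electronic energy, unless something else is named; a barrier is counted from the complex of the two partners.

On the shape of the path, the path runs in one stage. The reacting atoms form a ring of five atoms at the saddle point.

A point on the reactant side comes next, and the things to look at are the two contacts C7-C4 and O2-C1 and the energy. In the calculation, 26% into the stretch of the path in which the bonds change, the electronic energy at B3LYP-D3(BJ)/def2-SVP in the gas phase stands at 13.5 kcal/mol above the complex of the two partners; C7-C4 is 2.33 Å long (bond order 0.18), O2-C1 is 2.31 Å long (0.18).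

Where is the top? The computed path says that the transition state comes at 33% of the stretch of the path in which the bonds change, and judged by how far the bond changes have come, the transition state is early.

Beyond the top, the same two contacts are worth a second look, again with the energy beside them. There, 48% into the stretch of the path in which the bonds change, the electronic energy at B3LYP-D3(BJ)/def2-SVP in the gas phase stands at 11.3 kcal/mol above the complex of the two partners; C7-C4 is 2.08 Å long (bond order 0.44), O2-C1 is 2.11 Å long (0.40).

How far along does each new bond reach the midpoint of its change? For one, C7-C4 reaches half of its change at 51% of the stretch of the path in which the bonds change; for the other, O2-C1 reaches half of its change at 52% of that stretch.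

Last, the height of the climb. The path's own top corresponds to a barrier in electronic energy above the complex of the two partners at B3LYP-D3(BJ)/def2-SVP in the gas phase that comes to 14.0 kcal/mol. The single-point energy on the same geometries yields a barrier in electronic energy above the complex of the two partners at ωB97M-V/def2-TZVP//B3LYP-D3(BJ)/def2-SVP in the gas phase that comes to 16.4 kcal/mol.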